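The vinyl member is `C=C/[CH:4]=[N+:6](/C)[O-:3].C1[CH:5]=[CH:9]1>>C=C[C@@H:4]1[N:6](C)[O:3][C@H:9]2C[C@@H:5]12`, and the cyano member is `C/[N+:6]([O-:3])=[CH:4]/C#N.C1[CH:5]=[CH:9]1>>C[N:6]1[O:3][C@H:9]2C[C@H:5]2[C@@H:4]1C#N`. Taken from left to right as drawn, each of the two reactions is a 1,3-dipolar cycloaddition of a nitrone to an alkene.

Both members share the alkene on the left-hand side, a three-membered ring with its double bond between C5 and C9. Both also share the nitrone unit, in which C4 is double-bonded to N6, and N6, with a positive formal charge, carries a methyl group and O3, with a negative formal charge. On the right-hand side of each reaction stands one neutral bicyclic molecule: a five-membered ring of C4, N6, O3, C9 and C5, fused to the three-membered ring along C5-C9. Two bonds are new there, C4-C5 and O3-C9. C4-N6 drops to a single bond, and C5-C9 drops to a single bond; the formal charges on N6 and O3 are gone. The one changed group is the substituent on C4: a vinyl group in the vinyl member, a cyano group in the cyano member. On each side it sits directly on C4, an atom whose bonds change.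

The same structures, those optimised at B3LYP-D3(BJ)/def2-SVP, are used at both levels; lower means more negative or less positive, and a lower member is named only where the two differ by more than 1.0 kcal/mol; a reaction energy is, for both members, the difference between the separate, relaxed molecules of the two sides, left-hand side subtracted from right-hand side; what is compared throughout is the electronic reaction energy in the gas phase. At B3LYP-D3(BJ)/def2-SVP the vinyl member shows a reaction energy of -47.3 kcal/mol, the cyano member one of -53.4 kcal/mol; the difference comes to 6.1 kcal/mol, and the lower value belongs to the cyano member. The vinyl member has a reaction energy of -40.9 kcal/mol at B3LYP-D3(BJ)/def2-TZVP, the cyano member one of -47.9 kcal/mol; the cyano member's reaction energy is the lower of the two, by 7.0 kcal/mol. Run the cyano member's reaction forwards and the vinyl member's backwards, on paper: the energy of that exchange is the cyano member's reaction energy less the vinyl member's. Between B3LYP-D3(BJ)/def2-SVP and B3LYP-D3(BJ)/def2-TZVP the shifts in reaction energy are +6.4 kcal/mol for the vinyl member, +5.5 kcal/mol for the cyano member; the difference was -6.1 kcal/mol and becomes -7.0 kcal/mol: a change of 0.9 kcal/mol. For 542 counted pairs from 654 reactions of the class, the median sizes are 7.4 kcal/mol for the shift of a reaction energy and 0.6 kcal/mol for the change of a difference; in eight pairs out of ten the change stays at 1.2 kcal/mol or less; ranking is possible at B3LYP-D3(BJ)/def2-SVP for 389 pairs: at B3LYP-D3(BJ)/def2-TZVP the ranking comes out the same in 358, opposite in none, too close to call in 31; the pairs counted for the class include this pair. Looking ahead to the next pair of this class, no correction is applied: the difference at B3LYP-D3(BJ)/def2-SVP is taken over at B3LYP-D3(BJ)/def2-TZVP, and eight times out of ten that misses by 1.2 kcal/mol or less; of the 389 ranked pairs the ranking survives in 358; for a single reaction energy the median shift is 7.4 kcal/mol: at least twice a difference's 0.6 kcal/mol; the counts compare one setting with the other and give no verdict on either level. This pair's own difference changes by 0.9 kcal/mol between the two settings, within the rule's 1.2 kcal/mol; the cyano member stays the lower member, at B3LYP-D3(BJ)/def2-SVP and at B3LYP-D3(BJ)/def2-TZVP.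

How often such an estimate holds was counted on some computed cases of the class; for further cases it may hold less often.

On the same geometries the more reliable ωB97M-V/def2-TZVP gives reaction energies of -53.0 kcal/mol for the vinyl member and -59.3 kcal/mol for the cyano member.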